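Start with the step as it stands on the board: `Clc1ccc([N:7]=[N+:2]=[N-:3])cc1.C[C:6]#[C:8]C(F)(F)F>>C[c:6]1[n:7](-c2ccc(Cl)cc2)[n:2][n:3][c:8]1C(F)(F)F`. Read the left side atom by atom. The azide is a chain of three nitrogens, N7, N2 and N3. N7 is the nitrogen bonded to the benzene ring, and that ring carries a chlorine opposite the point of attachment. N2 sits in the middle of the chain and carries the formal positive charge. N3 is the terminal nitrogen: it carries the formal negative charge and has no other group on it. Now the second molecule. It is a short alkyne, with C6 and C8 joined by the triple bond. C6 carries a methyl group. C8 carries a trifluoromethyl group.

Now go to the right side of the arrow. You see a ring of five atoms, three nitrogens and two carbons. Follow the labels round it and you get C6, N7, N2, N3, C8 and back to C6. Two bonds form: N7-C6 and N3-C8. The nitrogen with the chlorophenyl ring ends up bonded to the carbon with the methyl group, and the terminal nitrogen ends up bonded to the carbon with the trifluoromethyl group. Nothing is lost from either molecule: every atom on the left stands on the right. The chlorine, the methyl group and the trifluoromethyl group stay on the same atoms from left to right.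

As drawn, from left to right, this step is a 1,3-dipolar cycloaddition of an azide to an alkyne. The path has a single stage.

You need two conventions for what comes next. Unless something else is named, an energy here is an electronic energy at B3LYP-D3(BJ)/def2-SVP in the gas phase and a barrier is counted from the complex of the two partners. Also, bond orders are Wiberg bond orders in the IAO basis.

Keep the labels in front of you, and look at the two gaps N7-C6 and N3-C8. At 24% of the stretch of the path in which the bonds change, the electronic energy at B3LYP-D3(BJ)/def2-SVP in the gas phase is 21.8 kcal/mol above the complex of the two partners, with N7-C6 at 2.32 Å (bond order 0.19), N3-C8 at 2.19 Å (0.24).

Where does the transition state lie? The transition state comes at 30% of the stretch of the path in which the bonds change.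

How high is that point? The calculation gives a 22.1 kcal/mol barrier above the complex of the two partners, in electronic energy at B3LYP-D3(BJ)/def2-SVP in the gas phase. Beside it stands a 24.6 kcal/mol barrier above the complex of the two partners, in electronic energy at ωB97M-V/def2-TZVP//B3LYP-D3(BJ)/def2-SVP in the gas phase.

How far have the two forming bonds come at that point? The two forming bonds have made 21% of their change in bond order at the transition state, on average: by that measure (under 40% early, over 60% late) it is early; where it lies on the way, in per cent of the stretch, is another measure.

Now move on along the path, and look again at the pairs C6 and N7, C8 and N3. At 99% of the stretch of the path in which the bonds change, the electronic energy at B3LYP-D3(BJ)/def2-SVP in the gas phase is 41.4 kcal/mol below the complex of the two partners, with N7-C6 at 1.46 Å (bond order 1.17), N3-C8 at 1.39 Å (1.26). At 99% of that stretch the path is not yet at its end: the energy there lies 21.4 kcal/mol above the minimum at the product end of the path. The step has a reaction energy of -62.8 kcal/mol between the minima at the two ends of the path, in electronic energy at B3LYP-D3(BJ)/def2-SVP in the gas phase.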